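A: The forecaster could see the drawn structures, the bonds that change, and the method. It saw no energy and no distance from the calculation.

B: What do the structures show?

A: The reactant is `O=c1[nH]nno1`, a ring of five atoms, labelled `O=[c:1]1[o:9][n:3][n:7][nH:8]1`. C1 carries an oxygen outside the ring and is joined to both O9 and N8. The chain runs from O9 over N3 to N7, and N7 is joined to N8, which bears a hydrogen. The products are `[N-]=[N+]=O` and `N=C=O`.

B: So two ring bonds go.

A: Yes. N8-N7 breaks and C1-O9 breaks. N3, N7 and O9 leave as one fragment. C1, N8 and the outer oxygen leave as the other. The reacting atoms form a ring of five at the transition state.

B: How did the forecaster reach a barrier?

A: The forecaster reasoned that the ring holds some delocalisation over the nitrogen chain and the carbonyl group. It reasoned that both bonds to be cut are ordinary covalent single bonds. It also expected the loss of a small stable molecule to set the scale of the barrier.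

B: And the two distances?

A: The forecaster thought that stretching C1-O9 would give C1 cumulene character with its two neighbours. It reasoned that the negative charge left on O9 would be steadied by the adjacent nitrogen chain. C1-O9 was therefore expected to be clearly elongated at the transition state, and N8-N7 was expected to be stretched less.

B: Where on the path did it put the transition state?

A: The forecaster pictured the unbroken bonds as still reactant-like. It pictured the breaking bonds as roughly midway to separation. With energy expected to be released, the transition state should lie in the middle region.

B: Now the calculation. Geometry to begin with.

A: The starting ring has an N8-N7 distance of 1.34 Å at the reactant end of the path and a C1-O9 distance of 1.38 Å. The calculation gives 1.85 Å for N8-N7 and 2.01 Å for C1-O9 at the transition state.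

B: Do the bond orders say how far each has gone?

A: A convention is needed here: by bond order is meant the Wiberg bond order in the IAO basis, by charge the IAO charge. The calculation finds that N8-N7 has made 58% of its change in bond order at the transition state, and that C1-O9 has made 70% of its change in bond order. As for the sequence, along the path N8-N7 lags behind C1-O9, and the path runs in one stage.

B: And the energy?

A: Another convention: unless something else is named, an energy here is an electronic energy at B3LYP-D3(BJ)/def2-SVP in the gas phase, and a barrier is counted from the minimum at the reactant end of the path. The calculation gives a 37.0 kcal/mol barrier in electronic energy above the minimum at the reactant end of the path at B3LYP-D3(BJ)/def2-SVP in the gas phase. It also gives a reaction energy of -6.1 kcal/mol in electronic energy between the minima at the two ends of the path at B3LYP-D3(BJ)/def2-SVP in the gas phase.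

B: Then the verdicts, item by item. The barrier?

A: On the height, the blind forecast of 33.0 kcal/mol for the barrier in electronic energy above the minimum at the reactant end of the path at B3LYP-D3(BJ)/def2-SVP in the gas phase came out 4.0 kcal/mol too low.

B: The nitrogen-nitrogen distance?

A: There, the blind forecast of 1.65 Å for N8-N7 at the transition state came out 0.20 Å too short.

B: The carbon-oxygen distance?

A: For that one, the forecast of 1.95 Å for C1-O9 came out 0.06 Å too short, which counts as a hit.

B: And the position?

A: On that point, the blind forecast that the transition state would be central does not hold: the transition state is late. B3LYP-D3(BJ)/def2-SVP puts this step's barrier too low: on the same geometries ωB97M-V/def2-TZVP gives 44.0 kcal/mol.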